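`C[C:7]([CH3:9])=[C:6](C)[CH-:4][N+:1]#[C:2]c1ccc(C#N)cc1>>C[C:7](=[CH2:9])/[C:6](C)=[CH:4]\[N:1]=[CH:2]\c1ccc(C#N)cc1`

`C[C:7]([CH3:9])=[C:6](C)[CH-:4][N+:1]#[C:2]C#N>>C[C:7](=[CH2:9])/[C:6](C)=[CH:4]\[N:1]=[CH:2]\C#N`

Each of the two reactions drawn here, read from left to right, is a [1,6] shift of hydrogen from a methyl group, cis to the dipole on the far carbon of the vinyl group, to the nitrile carbon of a C-vinyl nitrile ylide, giving a 2-azatriene.

Same in both: N1 sits between C2 and C4, C4 carries one hydrogen and is bonded to C6, and C6 is double-bonded to C7. C6 has one methyl group. C7 has two, and one of those two is the reacting one, C9, which carries H9. Formal charges in the reactant: plus on N1, minus on C4.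

The bond changes are identical in the two members. H9-C2 forms and H9-C9 breaks, which carries H9 from C9 over to C2. C9-C7 rises to a double bond, C6-C4 rises to a double bond, and C7-C6 drops to a single bond. The link between N1 and C2 is drawn triple on the left and double on the right, and the product carries no formal charges.

The one thing changed is the group on C2. In the 4-cyanophenyl member it is a benzene ring, bonded to C2 through one ring carbon, with a cyano group on the ring carbon opposite. In the cyano member it is a cyano group bonded straight to C2. Either way the group sits directly on an atom that gains a bond, and none of the group's own bonds is drawn as changing.

Each product is an open chain of six atoms, C9, C7, C6, C4, N1, C2, with double bonds between C9 and C7, C6 and C4, N1 and C2. C2 ends up with the former H9 and the varied group, and C7 and C6 each keep a methyl group.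

One set of geometries, from the gas phase, serves both media; the kind of energy and the level stay the same throughout: electronic energy, at B3LYP-D3(BJ)/def2-SVP; the two barriers have the same kind of zero: the reactant at its lowest located minimum; no lower barrier is named where the two lie within 1.0 kcal/mol.

In the gas phase the calculation gives 11.4 kcal/mol for the 4-cyanophenyl member and 13.9 kcal/mol for the cyano member; the 4-cyanophenyl member's is the lower by 2.5 kcal/mol.

In a conductor-like polarizable continuum model of toluene one finds a barrier of 12.2 kcal/mol for the 4-cyanophenyl member and of 14.7 kcal/mol for the cyano member; the 4-cyanophenyl member's is the lower by 2.5 kcal/mol.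

The change from the gas phase to the conductor-like model of toluene moves the 4-cyanophenyl member's barrier by +0.8 kcal/mol and the cyano member's by +0.8 kcal/mol; the gap, the cyano member's barrier less the 4-cyanophenyl member's, stays at +2.5 kcal/mol: unchanged to the tenth.

Across 123 counted pairs of 113 reactions in this class, the sizes of the moves have these medians: 0.6 kcal/mol for a barrier, 0.1 kcal/mol for a gap; for eight of ten gaps the move is 0.3 kcal/mol or less; of the 40 pairs whose gap is called in the gas phase, the order in the conductor-like model of toluene is the same in 35, the reverse in none and too close to call in 5; this pair is one of those counted.

Should a further pair of this class come up, the gap in the gas phase carries over to the conductor-like model of toluene as it is, within 0.3 kcal/mol in eight cases of ten; a barrier by itself moves by 0.6 kcal/mol in the median, at least twice as far as a gap (0.1 kcal/mol); none of these numbers says how accurate the continuum model is.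

This pair's own move of the gap, 0.0 kcal/mol, lies within the 0.3 kcal/mol that covers eight cases of ten; and the order stands: the lower barrier is the 4-cyanophenyl member's in the gas phase and in the conductor-like model of toluene.

How often such an estimate holds was counted on some computed cases of the class; for further cases it may hold less often.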